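Here is the molecule to keep in front of you: `C/N=C(C(C)C)\[N:4]=[C:2](\Nc1ccccc1)[N:7]1[CH2:6][CH2:5][CH2:1][CH2:3][CH2:8]1`. Begin at the methyl group on the imine nitrogen at the far end. That nitrogen is double-bonded to a carbon carrying an isopropyl group, and this carbon is bonded to N4. N4 is double-bonded to C2, the central carbon of the unit. C2 also holds an anilino arm, whose nitrogen carries the phenyl ring. C2 is bonded to N7 as well, and there we reach the moving part. Read its corners in order: N7, C6, C5, C1, C3, C8, and back to N7. The motion is a piperidine ring passing out of its chair. N7 is the ring's only link to the rest of the molecule. OrbMol v2 (a neural network potential) gave both energies and geometries.

The forecaster, holding only the drawing and the motion, began at N7 and reasoned that its lone pair spread into C2 and the double bond between C2 and N4, leaving N7 nearly planar. That flattened one corner of the ring and eased the torsional cost around N7, and the chair looked somewhat easier to distort than in plain cyclohexane. The main cost still lay in the all-carbon stretch from C6 round to C8, where the top of the path had to force near-eclipsing along C5-C1 and its neighbours, and a planar nitrogen did nothing to remove that. A barrier only a little below the carbocycle value therefore seemed likely. The large group on N7 pressed its anilino and imine arms against the hydrogens on C6 and C8, and twisting could tilt those methylene groups away, giving some relief and perhaps a small gain in conjugation. The twist-boat was accordingly placed slightly below its cyclohexane position. The remote isopropyl and methyl groups were left to adjust passively, and the phenyl ring stayed largely a spectator, with small relaxations shifting the energies only a little.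

From the chair the ring moves to a twist-boat. Look first at the ring itself, then at N7, then at the bond tying N7 to C2. The ring's puckering amplitude reads 0.55 Å at the top, against 0.56 Å in the chair and 0.77 Å in the twist-boat. At the top the sum of the three bond angles at N7 comes to 360°; it is about 355° in the chair and about 360° in the twist-boat. The twist about C2-N7 (zero when flat) measures about 20° at the top.

Now for the energies. Barriers start from the starting minimum, as gas-phase electronic energy, if nothing else is said. This path carries a 10.5 kcal/mol barrier in electronic energy. One initial conformer lies behind the barrier. For the barrier in electronic energy the guess was 9.5 kcal/mol, 1.0 kcal/mol too low. The step ends 3.8 kcal/mol above its start in electronic energy. For the end minus the start in electronic energy the guess stood at 4.5 kcal/mol, 0.7 kcal/mol too high. The potential was fitted to ωB97M-V in def2-TZVPD. The path also holds a barrier of 6.7 kcal/mol in electronic energy for the way back. Thermal terms give a free energy barrier of 10.6 kcal/mol at 298 K (low modes treated after Grimme). The free energy of the step at 298 K comes to 3.9 kcal/mol. Other ways out of this chair, and the other chair, were not computed.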